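Let us begin with what is drawn on the board. We have the azide `COC[N:2]=[N+:4]=[N-:6]` and the alkene `C[C:9](CO)=[CH2:7]`. On the azide, N2 bears the methoxymethyl group, N4 stands in the middle of the nitrogen chain, and N6 is the bare terminal nitrogen. As drawn, N4 carries the formal plus charge and N6 the formal minus charge. On the alkene, C7 is a methylene end with only hydrogens on it, and C9 bears a methyl group and a hydroxymethyl group.

The azide offers two ends, N2 and N6, and the alkene offers two carbons, C7 and C9, so two pairings are open to us. In the substituted carbon at terminal nitrogen path, drawn as `COC[N:2]=[N+:4]=[N-:6].C[C:9](CO)=[CH2:7]>>COC[N:2]1[N:4]=[N:6][C@@:9](C)(CO)[CH2:7]1`, N2-C7 forms and N6-C9 forms, giving `COCN1C[C@](C)(CO)N=N1`. In the substituted carbon at substituted nitrogen path, drawn as `COC[N:2]=[N+:4]=[N-:6].C[C:9](CO)=[CH2:7]>>COC[N:2]1[N:4]=[N:6][CH2:7][C@:9]1(C)CO`, N2-C9 forms and N6-C7 forms, giving `COC[N:2]1[N:4]=[N:6][CH2:7][C@:9]1(C)CO`. Each product holds a ring of five atoms, made of N2, N4, N6, C7 and C9. In both paths C7-C9 drops to a single bond and N2-N4 drops to a single bond.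

What can we say from these drawings alone? The forecaster reasoned that the filled orbital of the alkene would meet the empty orbital of the azide. It reasoned that the empty orbital would be weighted most heavily on N6 and the filled orbital on C7. The forecaster argued that matching these weights would pair N6 with C7 and leave N2 to close onto C9. The forecaster thought that C9 would be the carbon better able to carry partial positive charge, and that N2 would accommodate positive character as the ring closed. The forecaster judged that the methyl and hydroxymethyl groups on C9 would push the other way, and that the electronic preference would outweigh them. The forecaster expected that the substituted carbon at substituted nitrogen path would have the lower barrier.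

For the energies, unless the sentence names something else, read every energy as electronic energy at ωB97M-V/def2-TZVP on geometries from B3LYP-D3(BJ)/def2-SVP in the gas phase and every barrier as measured from the separated molecules. The blind forecast that the substituted carbon at substituted nitrogen path would have the lower barrier does not hold: the barrier in electronic energy above the separated molecules at ωB97M-V/def2-TZVP//B3LYP-D3(BJ)/def2-SVP in the gas phase on the substituted carbon at substituted nitrogen path, 20.1 kcal/mol, and that on the substituted carbon at terminal nitrogen path, 20.0 kcal/mol, are about the same.

Now let us walk along each path to its saddle point, where the reacting atoms form a ring of five atoms. The charges are IAO charges and the bond orders are of Wiberg's kind, in the IAO basis, at B3LYP-D3(BJ)/def2-SVP. We take the two new bonds of the substituted carbon at terminal nitrogen path in turn. N2-C7 has made 34% of its change in bond order at the transition state of the substituted carbon at terminal nitrogen path, and N6-C9 has made 34% of its change in bond order. The rival path comes next: N2-C9 has made 31% of its change in bond order at the transition state of the substituted carbon at substituted nitrogen path, and N6-C7 has made 39% of its change in bond order. As for the position along the path, the transition state is early in both paths.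

How far apart do the two saddle points stand in energy? The barrier in electronic energy above the separated molecules at ωB97M-V/def2-TZVP//B3LYP-D3(BJ)/def2-SVP in the gas phase of the substituted carbon at terminal nitrogen path and that of the substituted carbon at substituted nitrogen path lie 0.1 kcal/mol apart, which counts as about the same. The substituted carbon at terminal nitrogen path and the substituted carbon at substituted nitrogen path lie too close to name a winner.

What about the products at the end of each path? The reaction energy in electronic energy between the separate, relaxed molecules of the two sides at ωB97M-V/def2-TZVP//B3LYP-D3(BJ)/def2-SVP in the gas phase on the substituted carbon at substituted nitrogen path, -35.8 kcal/mol, and that on the substituted carbon at terminal nitrogen path, -36.4 kcal/mol, are about the same.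

Now we return to the transition states and take the azide ends one at a time. The charge on N2 at the transition state of the substituted carbon at substituted nitrogen path, -0.25 e, is more negative than that at the transition state of the substituted carbon at terminal nitrogen path, -0.22 e. The charge on N6 at the transition state of the substituted carbon at terminal nitrogen path, -0.20 e, is more negative than that at the transition state of the substituted carbon at substituted nitrogen path, -0.16 e. For the alkene carbons, the calculation has a charge of -0.25 e on C7 at the transition state of the substituted carbon at terminal nitrogen path and a charge of 0.01 e on C9. The rival saddle point shows a charge of 0.06 e on C9 at the transition state of the substituted carbon at substituted nitrogen path and a charge of -0.31 e on C7.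

One last pair of barriers belongs on the board: the barrier in electronic energy above the separated molecules at B3LYP-D3(BJ)/def2-SVP in the gas phase on the substituted carbon at terminal nitrogen path, 12.2 kcal/mol, is lower than that on the substituted carbon at substituted nitrogen path, 13.8 kcal/mol.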